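`C[B:3](C)[C@H:2]1[CH:7]=[CH:5][CH:8]=[C:4]1c1ccccc1F>>C[B:3](C)[C@@H:7]1[CH:2]=[C:4](c2ccccc2F)[CH:8]=[CH:5]1`

`C[B:3](C)[C@H:2]1[CH:7]=[CH:5][CH:8]=[C:4]1Br>>C[B:3](C)[C@@H:7]1[CH:2]=[C:4](Br)[CH:8]=[CH:5]1`

The two reactions shown share their class: either one, taken from left to right as drawn, is a [1,5]-sigmatropic shift of a boryl group around a cyclopentadiene ring.

Same skeleton in both: the left-hand side is a five-membered carbon ring with two ring double bonds, and one ring carbon holds a hydrogen and a boron atom with two methyl groups. The right-hand side is an isomer of that molecule, with the same atoms and a different bonding pattern. The labels are the same too, so the bond changes can be written down once for the 2-fluorophenyl member and the bromo member.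

Left-hand side: B3 is bonded to C2. Right-hand side: B3 is bonded to C7, the ring neighbour of C2. B3-C7 forms. B3-C2 breaks. In the ring, C2-C4 rises to a double bond and C5-C8 rises to a double bond. C7-C5 drops to a single bond and C8-C4 drops to a single bond. C7 is now the saturated ring carbon, with boron and a hydrogen on it.

The one changed group is the substituent on C4. In the 2-fluorophenyl member it is a benzene ring bonded through one carbon, with fluorine on the neighbouring ring carbon. In the bromo member it is a bromine atom. Either group is on an atom whose ring bonds change. On the left-hand side, C4 is also next to the boron-bearing C2. On the right-hand side, C4 has no bond to the boron-bearing C7, and C2 stands between them.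

At neither level is a structure relaxed again: reactants and products stand as optimised at B3LYP-D3(BJ)/def2-SVP; reaction energies are ranked with their signs, the more negative being the lower, and not ranked at 1.0 kcal/mol or less apart; the reaction energies compared are electronic ones, for the gas phase; both reaction energies are defined alike: the difference between the reactant and the product, each at its lowest located minimum, with the left-hand side subtracted.

The 2-fluorophenyl member has a reaction energy of 3.0 kcal/mol at M06-2X/def2-TZVP, the bromo member one of 1.0 kcal/mol; the bromo member's reaction energy is the lower of the two, by 2.0 kcal/mol.

At ωB97M-V/def2-TZVP the 2-fluorophenyl member shows a reaction energy of 2.7 kcal/mol, the bromo member one of 1.0 kcal/mol: a difference of 1.7 kcal/mol, and the bromo member lies lower.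

On paper, the bromo member's reaction forwards and the 2-fluorophenyl member's backwards add up to an exchange, whose energy is the bromo member's reaction energy less the 2-fluorophenyl member's.

On going from M06-2X/def2-TZVP to ωB97M-V/def2-TZVP the reaction energy of the 2-fluorophenyl member shifts by -0.3 kcal/mol, the one of the bromo member by 0.0 kcal/mol; the difference was -2.0 kcal/mol and becomes -1.7 kcal/mol: a change of 0.3 kcal/mol.

The count for this class covers 71 pairs built from 53 reactions: by size, reaction energies shift by 0.1 kcal/mol in the median and differences change by 0.2 kcal/mol; eight in ten differences change by no more than 0.3 kcal/mol; for the 40 pairs that can be ranked at M06-2X/def2-TZVP, the ranking at ωB97M-V/def2-TZVP is the same in 31, reversed in none and too close to call in 9; this pair was itself counted.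

On a further pair from this class, take the difference as it stands at M06-2X/def2-TZVP and use that value at ωB97M-V/def2-TZVP: eight pairs out of ten stay within 0.3 kcal/mol; in 31 of the 40 ranked pairs the lower member stays the same; for a single reaction energy the median shift, 0.1 kcal/mol, is not above the 0.2 kcal/mol by which a difference changes; the 0.3 kcal/mol reflects how the differences scatter, not how accurate either level is.

This pair's own difference changes by 0.3 kcal/mol between the two settings, within the rule's 0.3 kcal/mol; the ranking is the same both times: the bromo member lies lower at M06-2X/def2-TZVP and at ωB97M-V/def2-TZVP.

How often such an estimate holds was counted on some computed cases of the class; for further cases it may hold less often.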